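The bonds at stake stand in the labelled reaction `C1CC12[CH:5]=[CH:6][CH:3]=[CH:9]2.C[C:2](c1ccccc1)=[S:1]>>C[C@@:2]1(c2ccccc2)[C@H:5]2C3(CC3)[C@H:9]([CH:3]=[CH:6]2)[S:1]1`. C5-C2 and C9-S1 are the two new bonds, and each joins a terminus of the diene to one end of the thiocarbonyl group. C2-S1 drops to a single bond. C5-C6 drops to a single bond, as does C3-C9, and C6-C3 rises to a double bond. The diene `[CH:6]1=[CH:5]C2([CH:9]=[CH:3]1)CC2` is a five-membered ring whose remaining ring carbon is shared with a three-membered ring. Its partner `C[C:2](=[S:1])c1ccccc1` carries a methyl group and a phenyl group on C2. In the product `C[C@:2]1(c2ccccc2)[S:1][C@H:9]2[CH:3]=[CH:6][C@@H:5]1C21CC1`, C5 and C9 are linked by three bridges: the carbon shared with the three-membered ring, the pair C6 and C3, and the pair C2 and S1.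

As drawn, from left to right, this step is a hetero-Diels-Alder reaction of a diene with a thiocarbonyl compound.

At the saddle point the reacting atoms form a ring of six atoms, and the shape is endo, with phenyl as the reference group. That saddle point and the minima on both sides were optimised at B3LYP-D3(BJ)/def2-SVP, and every other level in this discussion is a single point on those geometries. How high is the barrier at each level? How far does each single point differ from the geometry's own level, and in which direction?

The setting, unless another is named: electronic energy, B3LYP-D3(BJ)/def2-SVP, the gas phase, with a barrier measured from the separated molecules. The geometry's own level gives a barrier that comes to 5.7 kcal/mol in electronic energy above the separated molecules at B3LYP-D3(BJ)/def2-SVP in the gas phase. A first single point supplies a barrier that comes to 10.9 kcal/mol in electronic energy above the separated molecules at M06-2X/def2-TZVP//B3LYP-D3(BJ)/def2-SVP in the gas phase. The remaining single point returns a barrier that comes to 10.4 kcal/mol in electronic energy above the separated molecules at ωB97M-V/def2-TZVP//B3LYP-D3(BJ)/def2-SVP in the gas phase.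

The two ends of the step can be treated in the same way. For the overall reaction, the geometry's own level gives a -18.1 kcal/mol reaction energy in electronic energy between the separate, relaxed molecules of the two sides at B3LYP-D3(BJ)/def2-SVP in the gas phase. The first single point supplies a -18.0 kcal/mol reaction energy in electronic energy between the separate, relaxed molecules of the two sides at M06-2X/def2-TZVP//B3LYP-D3(BJ)/def2-SVP in the gas phase. The remaining one returns a -22.7 kcal/mol reaction energy in electronic energy between the separate, relaxed molecules of the two sides at ωB97M-V/def2-TZVP//B3LYP-D3(BJ)/def2-SVP in the gas phase.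

That leaves the shifts in the barrier, taken in the same sequence of levels. For the first single point, from B3LYP-D3(BJ)/def2-SVP to M06-2X/def2-TZVP//B3LYP-D3(BJ)/def2-SVP the barrier, counted from the separated molecules, rises by 5.2 kcal/mol; both barriers are in electronic energy in the gas phase. For the remaining single point, from B3LYP-D3(BJ)/def2-SVP to ωB97M-V/def2-TZVP//B3LYP-D3(BJ)/def2-SVP the barrier, counted from the separated molecules, rises by 4.7 kcal/mol; both barriers are in electronic energy in the gas phase.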